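`C[C:1](=[O:2])[C@@H:3](C1CCCC1)[SiH3:7]`

Look first at C3 of the ketone: this carbon carries a silyl group through Si7, a cyclopentyl group and one hydrogen, and its fourth bond goes to the carbonyl carbon C1. Next door, C1 bears a methyl group and the carbonyl oxygen O2. The step as drawn, with the reacting atoms numbered, is `C[C:1](=[O:2])[C@@H:3](C1CCCC1)[SiH3:7]>>C/[C:1]([O:2][SiH3:7])=[CH:3]/C1CCCC1`. As drawn, from left to right, this step is a 1,3-shift of a silyl group from carbon to oxygen.

Walk along the reactant and the four reacting atoms form an open chain: Si7 is joined to C3, C3 to C1, and C1 to O2. Si7 carries three hydrogens besides, and nothing else. C3 has four different groups on it and is drawn as a stereocentre with a defined configuration.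

Now read across the arrow. Si7-C3 breaks and Si7-O2 forms, in the same step: the silyl group gives up its carbon and ends on the oxygen. One bond forms and one breaks, as drawn. The rest of the chain changes in the drawing too: C3-C1 rises to a double bond, and C1-O2 drops to a single bond. The carbonyl group of the ketone is gone, and the product is a silyl enol ether.

What stays put is plain to read. The methyl group remains on C1, the cyclopentyl group and the hydrogen remain on C3, and the three hydrogens remain on Si7. O2 stays bonded to C1 and now carries Si7 as its second neighbour. The product's C3 has three neighbours, C1, the cyclopentyl group and its hydrogen, and the stereocentre of the reactant is gone; in its place stands a double bond drawn with a defined geometry. The cyclopentyl ring itself has five carbons on both sides of the arrow, and none of its bonds is touched. Both structures are neutral, with no formal charge anywhere, and they hold the same atoms: one molecule goes in, one comes out, and no second partner appears in the drawing.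

A bond's progress is the share made of its change in Wiberg bond order from end to end of the path; the energies, electronic, in the gas phase, at B3LYP-D3(BJ)/def2-SVP, count from the minimum at the reactant end of the path. The step has a barrier of 34.9 kcal/mol and a reaction energy of -5.8 kcal/mol. At the saddle point Si7-O2 measures 1.92 Å (bond order 0.45) and Si7-C3 measures 2.26 Å (bond order 0.40).

The 171 steps of its class, computed alike, have a median of 54% for how far the two forming and breaking bonds have come at the saddle point, and eight of ten lie between 52% and 55%; here it is 55% on the mean: this step lies at the upper edge of that span, within a point of its end. These steps split at their median reaction energy, -7.8 kcal/mol: the more downhill half has its saddle points at a median of 53%, the other half at 55%: in this class the bonds have come less far at the saddle points of the more downhill steps; this step is of the less downhill half. Three classes, computed alike and ordered by their median reaction energies, each with that median and, behind it, the median of how far the bonds have come at its saddle points: a diimide reduction of an alkene, 231 steps: -71.4 kcal/mol, 21%; a Diels-Alder reaction of a 2-pyrone with an alkene, 181 steps: -14.4 kcal/mol, 40%; this step's class, 171 steps: -7.8 kcal/mol, 54%. A next step of this step's class has 2 points to allow for around the class's median: eight of ten or more of its steps keep within that; less far the more downhill that next step is. At the more reliable ωB97M-V/def2-TZVP the median reaction energy for the Diels-Alder reaction of a 2-pyrone with an alkene would be about -21 kcal/mol in place of -14.4 kcal/mol.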